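In `C/C(Br)=[C:1]1\[CH2:7][C:4](=O)[O:2]1`, C1 carries a double bond to an outside carbon that bears a methyl group and a bromine atom. C7, its neighbour in the four-membered ring, is a methylene carbon with two hydrogens, C4 bears the carbonyl oxygen, and O2 is the ring oxygen, bonded to both C4 and C1. The right side holds two molecules, `CC(Br)=[C:1]=[O:2]` and `O=[C:4]=[CH2:7]`.

The step drawn here, read from left to right, is a [2+2] cycloreversion of a 4-alkylidene beta-lactone to two ketenes.

The ketene `CC(Br)=[C:1]=[O:2]` has C1 as its central carbon and O2 as its oxygen, with the methyl group and the bromine on its end carbon. The ketene `[CH2:7]=[C:4]=O` has C4 as its central carbon, the carbonyl oxygen as its oxygen, and C7 as its methylene end. Two bonds break: C7-C1 and C4-O2. No new pair of atoms becomes bonded. C7-C4 rises to a double bond, and O2-C1 rises to a double bond.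

All energies are electronic energies in the gas phase; both levels are run on one set of geometries, from B3LYP-D3(BJ)/def2-SVP; by reaction energy is meant the difference between the separate, relaxed molecules of the two sides. This step's reaction energy is 32.3 kcal/mol at B3LYP-D3(BJ)/def2-SVP and 26.5 kcal/mol at B3LYP-D3(BJ)/def2-TZVP, a shift of -5.8 kcal/mol. In this class, with 54 steps counted, the shift has a median of -6.3 kcal/mol, eight of ten from -7.4 kcal/mol to -6.0 kcal/mol; this step is among those counted and lies over that span. For a further step in this class, the class's rule gives that step's reaction energy at B3LYP-D3(BJ)/def2-TZVP as the one at B3LYP-D3(BJ)/def2-SVP less 6.3 kcal/mol, with a margin of 1.1 kcal/mol, as far as that span reaches from the median; the margin tells how well the one level can stand in for the other in this class, not how accurate either is. For this step the rule yields 32.3 kcal/mol less 6.3 kcal/mol, that is 26.0 kcal/mol, against 26.5 kcal/mol at B3LYP-D3(BJ)/def2-TZVP, a gap of 0.5 kcal/mol, inside the margin; a step beyond the span's end nearer the median can still lie inside the margin, which is the span's longer side. For steps of this kind the more reliable ωB97M-V/def2-TZVP puts the reaction energy about 6 kcal/mol higher than B3LYP-D3(BJ)/def2-TZVP does, which would make it about +32 kcal/mol for this step.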